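What sits on the atoms that react? The step as drawn is `O=[S:1]1(=O)[CH2:10][CH:8]=[CH:9][CH:7]=[C:2](C2CCCC2)[CH2:5]1>>O=[S:1]=O.C1CCC([C:2](/[CH:7]=[CH:9]\[CH:8]=[CH2:10])=[CH2:5])C1`. Sulfur S1 carries two oxygen atoms and is bonded to the two methylene carbons C10 and C5. The other neighbour of C5 is C2, and C2 carries the cyclopentyl group. The other neighbour of C10 is C8, which carries a hydrogen. The ring of the reactant has seven members, and its two carbon-carbon double bonds are joined by one single bond.

What must change in the drawing? C10-S1 breaks and C5-S1 breaks, which frees sulfur dioxide. C10-C8, C9-C7 and C2-C5 each rise to a double bond, while C8-C9 and C7-C2 each drop to a single bond.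

As drawn, from left to right, this step is a cheletropic loss of sulfur dioxide from a 2,7-dihydrothiepine 1,1-dioxide to a hexa-1,3,5-triene whose middle double bond is cis along the chain.

What could be said of the energy from the structures alone? The forecaster judged sulfur dioxide an excellent leaving fragment. It reasoned that the carbon-sulfur bonds should be weak. The cyclopentyl group on C2 should leave the barrier nearly unchanged. The forecaster expected a barrier typical of sulfur dioxide loss from a seven-membered ring. It expected the new pi bonds and the conjugation along the chain to pay back the two lost carbon-sulfur bonds, and it thought the electronic balance should still end uphill.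

Before any height can be quoted, its terms have to be fixed. Energies are given in electronic energy at ωB97M-V/def2-TZVP//B3LYP-D3(BJ)/def2-SVP in the gas phase, unless something else is named, and a barrier is counted from the reactant at its lowest located minimum.

How high, then, is the saddle point? The calculation gives a barrier of 37.7 kcal/mol in electronic energy above the reactant at its lowest located minimum at ωB97M-V/def2-TZVP//B3LYP-D3(BJ)/def2-SVP in the gas phase. The blind forecast of 30.0 kcal/mol for the barrier in electronic energy above the reactant at its lowest located minimum at ωB97M-V/def2-TZVP//B3LYP-D3(BJ)/def2-SVP in the gas phase lies 7.7 kcal/mol under the calculated value.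

Does the count depend on where it starts? The minimum at the reactant end of the path is a starting point of its own. The path shows a barrier of 37.7 kcal/mol in electronic energy above the minimum at the reactant end of the path at ωB97M-V/def2-TZVP//B3LYP-D3(BJ)/def2-SVP in the gas phase.

How much hangs on the method, with the geometries kept? The barrier in electronic energy above the reactant at its lowest located minimum in the gas phase, always with the saddle point and the minima on both sides as optimised at B3LYP-D3(BJ)/def2-SVP, comes to 20.6 kcal/mol at B3LYP-D3(BJ)/def2-SVP, 22.3 kcal/mol at B3LYP/6-31G(d), 36.6 kcal/mol at ωB97X-D/def2-TZVP and 37.7 kcal/mol at ωB97M-V/def2-TZVP. What is each shift against the level of the geometries? Going from B3LYP-D3(BJ)/def2-SVP to B3LYP/6-31G(d)//B3LYP-D3(BJ)/def2-SVP, in electronic energy in the gas phase, raises the barrier, counted from the reactant at its lowest located minimum, by 1.7 kcal/mol, and going from B3LYP-D3(BJ)/def2-SVP to ωB97X-D/def2-TZVP//B3LYP-D3(BJ)/def2-SVP, in electronic energy in the gas phase, raises the barrier, counted from the reactant at its lowest located minimum, by 16.0 kcal/mol.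

What does a continuum around the molecule change? Going from the gas phase to a conductor-like polarizable continuum model of acetonitrile at B3LYP-D3(BJ)/def2-SVP, in electronic energy, moves the barrier, counted from the reactant at its lowest located minimum, by 0.8 kcal/mol, which counts as about the same, and going from the gas phase to the SMD (solvation model based on density) continuum model of acetonitrile at B3LYP-D3(BJ)/def2-SVP, in electronic energy, raises the barrier, counted from the reactant at its lowest located minimum, by 1.2 kcal/mol. A further check uses another medium: going from the gas phase to a conductor-like polarizable continuum model of toluene at B3LYP-D3(BJ)/def2-SVP, in electronic energy, moves the barrier, counted from the reactant at its lowest located minimum, by 0.6 kcal/mol, which counts as about the same, and going from the gas phase to the SMD (solvation model based on density) continuum model of toluene at B3LYP-D3(BJ)/def2-SVP, in electronic energy, moves the barrier, counted from the reactant at its lowest located minimum, by 0.8 kcal/mol, which counts as about the same.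

Where does the step lead? The first figure is a reaction energy of 13.0 kcal/mol in electronic energy between the minima at the two ends of the path at B3LYP-D3(BJ)/def2-SVP in the gas phase. Next comes a reaction energy of 24.3 kcal/mol in electronic energy between the minima at the two ends of the path at ωB97M-V/def2-TZVP//B3LYP-D3(BJ)/def2-SVP in the gas phase. Last stands a reaction energy of 24.2 kcal/mol in electronic energy between the separate, relaxed molecules of the two sides at ωB97M-V/def2-TZVP//B3LYP-D3(BJ)/def2-SVP in the gas phase. The blind forecast of 7.0 kcal/mol for the reaction energy in electronic energy between the separate, relaxed molecules of the two sides at ωB97M-V/def2-TZVP//B3LYP-D3(BJ)/def2-SVP in the gas phase lies 17.2 kcal/mol under the calculated value.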